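Start with the reaction as drawn: `CNC(=O)[C:2](=[CH2:6])/[CH:1]=[CH:3]\[CH:11]=[CH:7]/[CH3:10]>>CNC(=O)/[C:2]([CH3:6])=[CH:1]/[CH:3]=[CH:11]\[CH:7]=[CH2:10]`. C6 is a methylene end on C2, and C2 carries the amide group. C10 is a methyl carbon on C7 at the other end of the chain, and it carries H10. Between C2 and C7 the chain runs through C1, C3 and C11. What must change? H10-C6 forms and H10-C10 breaks. C2-C6, C3-C1 and C7-C11 each drop to a single bond, while C1-C2, C11-C3 and C10-C7 each rise to a double bond.

The step drawn here, read from left to right, is a [1,7]-sigmatropic hydrogen shift.

What would you forecast from the structures alone? The forecaster pictured H10 passing over a helical chain, with the breaking and forming bonds on opposite faces. It reasoned that this geometry would cost some conjugation. It reasoned that the amide group would change the barrier little, being at neither terminus.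

And the reaction energy? The forecaster reasoned that alkene substitution would cancel between the two sides. It expected a little extra stabilisation from the carbonyl at the end of a linear triene in the product. It argued that the terminal vinyl group would count against that. The forecaster concluded that the step should be close to thermoneutral and slightly downhill.

Now to the calculation: what follows is electronic energy at ωB97M-V/def2-TZVP on geometries from B3LYP-D3(BJ)/def2-SVP in the gas phase wherever nothing else is named, with each barrier counted from the reactant at its lowest located minimum. How high is the saddle point? The calculation arrives at a barrier of 26.0 kcal/mol in electronic energy above the reactant at its lowest located minimum at ωB97M-V/def2-TZVP//B3LYP-D3(BJ)/def2-SVP in the gas phase. The blind forecast of 24.0 kcal/mol for the barrier in electronic energy above the reactant at its lowest located minimum at ωB97M-V/def2-TZVP//B3LYP-D3(BJ)/def2-SVP in the gas phase lies 2.0 kcal/mol under the calculated value and counts as a hit.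

Which barrier do you quote, though? Zero-point energy brings you to a barrier of 23.8 kcal/mol in electronic energy with zero-point energy above the reactant at its lowest located minimum at ωB97M-V/def2-TZVP//B3LYP-D3(BJ)/def2-SVP in the gas phase. For enthalpy, the figure is a barrier of 22.8 kcal/mol in enthalpy above the reactant at its lowest located minimum at ωB97M-V/def2-TZVP//B3LYP-D3(BJ)/def2-SVP in the gas phase.

Next comes the quantity that enters a rate expression for crossing the saddle point. The harmonic treatment gives a barrier of 25.6 kcal/mol in free energy (harmonic, 1 atm) above the reactant at its lowest located minimum at ωB97M-V/def2-TZVP//B3LYP-D3(BJ)/def2-SVP in the gas phase. Change the standard state and you read a barrier of 25.6 kcal/mol in free energy (harmonic, 1 M) above the reactant at its lowest located minimum at ωB97M-V/def2-TZVP//B3LYP-D3(BJ)/def2-SVP in the gas phase. Treat the low modes after Grimme and you find a barrier of 25.0 kcal/mol in free energy (low modes after Grimme, 1 atm) above the reactant at its lowest located minimum at ωB97M-V/def2-TZVP//B3LYP-D3(BJ)/def2-SVP in the gas phase.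

Now hold the structures fixed and vary the method. Keeping the structures of the saddle point and of the minima on both sides as B3LYP-D3(BJ)/def2-SVP gave them, the barrier in electronic energy above the reactant at its lowest located minimum in the gas phase is 18.8 kcal/mol at B3LYP-D3(BJ)/def2-SVP, 24.1 kcal/mol at M06-2X/def2-TZVP, 21.6 kcal/mol at ωB97X-D/def2-SVP and 26.0 kcal/mol at ωB97M-V/def2-TZVP.

Solvent comes last. Going from the gas phase to the SMD (solvation model based on density) continuum model of acetonitrile at B3LYP-D3(BJ)/def2-SVP, in electronic energy, moves the barrier, counted from the reactant at its lowest located minimum, by 0.4 kcal/mol, which counts as about the same. Then comes the other solvent. Going from the gas phase to the SMD (solvation model based on density) continuum model of toluene at B3LYP-D3(BJ)/def2-SVP, in electronic energy, moves the barrier, counted from the reactant at its lowest located minimum, by 0.1 kcal/mol, which counts as about the same.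

Where does the step lead? The path ends with a reaction energy in electronic energy between the minima at the two ends of the path at ωB97M-V/def2-TZVP//B3LYP-D3(BJ)/def2-SVP in the gas phase that comes to 1.3 kcal/mol. The calculation also gives a reaction energy in electronic energy between the separate, relaxed molecules of the two sides at ωB97M-V/def2-TZVP//B3LYP-D3(BJ)/def2-SVP in the gas phase that comes to -2.8 kcal/mol. The blind forecast of -2.0 kcal/mol for the reaction energy in electronic energy between the separate, relaxed molecules of the two sides at ωB97M-V/def2-TZVP//B3LYP-D3(BJ)/def2-SVP in the gas phase lies 0.8 kcal/mol over the calculated value and counts as a hit.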